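`C/[N+:6]([CH2-:9])=[CH:4]\C.COCC[C:5]#[CH:8]`

One group is changed. On the alkyne partner a methylene stands on C5, and that methylene carries a methoxymethyl group in one member, `C#CCCOC`, and a methoxycarbonyloxy group in the other, `C#CCOC(=O)OC`. Both members share the second partner, `[CH2-:9]/[N+:6](C)=[CH:4]/C`, with a positive formal charge on N6 and a negative one on C9. The two reactions as drawn are `C/[N+:6]([CH2-:9])=[CH:4]\C.COCC[C:5]#[CH:8]>>COCC[C:5]1=[CH:8][CH2:9][N:6](C)[C@H:4]1C` and `C/[N+:6]([CH2-:9])=[CH:4]\C.COC(=O)OC[C:5]#[CH:8]>>COC(=O)OC[C:5]1=[CH:8][CH2:9][N:6](C)[C@H:4]1C`.

Where does the change sit relative to the atoms that react? Two bonds form: C4-C5 and C9-C8. C5-C8, drawn triple, is drawn double in the product, and C4-N6 drops to a single bond. C4, C5, C8, C9 and N6 end up in a ring of five atoms. C5 gains a bond, and the methylene hangs on C5. The varied group stands on that methylene: it touches no reacting atom and sits one carbon away from C5.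

Does a change at that distance reach the barrier, and in which direction? For the energies that answer this, energies are given in electronic energy at ωB97M-V/def2-TZVP//B3LYP-D3(BJ)/def2-SVP in the gas phase and a barrier is counted from the separated molecules, unless something else is named. In the calculation, going from the methoxymethyl member to the methoxycarbonyloxy member lowers the barrier in electronic energy above the separated molecules at ωB97M-V/def2-TZVP//B3LYP-D3(BJ)/def2-SVP in the gas phase by 3.6 kcal/mol, from -1.4 kcal/mol to -5.0 kcal/mol.

Now the transition state of each member, where the reacting atoms form a ring of five atoms. For the progress of the bonds, bond orders are Wiberg bond orders in the IAO basis, at B3LYP-D3(BJ)/def2-SVP. C4-C5 forms at the carbon that carries the methylene, and C9-C8 forms at the other end of the triple bond. Does the bond at the substituted carbon run ahead of its partner in either member? In the optimised structures, C9-C8 and C4-C5 are about equally far along at the transition state of the methoxymethyl member, and at the transition state of the methoxycarbonyloxy member, C9-C8 and C4-C5 are about equally far along.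

How do the two members stand side by side in the progress of those bonds? The two members are about the same in the mean share of their change in bond order that the two forming bonds have made, the share of its change in bond order that C4-C5 has made, the share of its change in bond order that C9-C8 has made and the synchronicity, all at the transition state. And where on the path does the saddle point lie? The transition state is early in both members.

Where does each step end? Both products carry the new ring, with C5-C8 as its double bond and the varied group on the methylene at C5. Between the two, the reaction energy in electronic energy between the separate, relaxed molecules of the two sides at ωB97M-V/def2-TZVP//B3LYP-D3(BJ)/def2-SVP in the gas phase for the methoxycarbonyloxy member, -94.6 kcal/mol, is lower than that for the methoxymethyl member, -91.6 kcal/mol.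

How far does the effect on the barrier hang on the method of calculation? The barrier in electronic energy above the separated molecules at B3LYP-D3(BJ)/def2-SVP in the gas phase for the methoxycarbonyloxy member, -8.0 kcal/mol, is lower than that for the methoxymethyl member, -3.5 kcal/mol.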